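`Cl[C:3]1=[CH:7][CH:2]=[CH:4]C1.c1coc(C[CH:9]=[O:1])n1`

Start with the ring of reacting atoms at the saddle point: six atoms, with C3, C7, C2 and C4 from one molecule and C9 and O1 from the other, in the reaction `Cl[C:3]1=[CH:7][CH:2]=[CH:4]C1.c1coc(C[CH:9]=[O:1])n1>>Cl[C@@:3]12C[C@@H:4]([CH:2]=[CH:7]1)[C@@H:9](Cc1ncco1)[O:1]2`. The step drawn here, read from left to right, is a hetero-Diels-Alder reaction of a diene with a heterodienophile. Chlorine stands on C3 of the five-membered ring, and C9 is the aldehyde carbon, joined through a methylene to the oxazole ring. Two bonds form, C4-C9 and C3-O1. C9-O1 drops to a single bond. C4-C2 and C7-C3 each drop to a single bond, and C2-C7 rises to a double bond. The methylene of the old ring ends up as a bridge between C3 and C4.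

The saddle point on this path is the endo one, and it was optimised, with the minima on both sides, at B3LYP-D3(BJ)/def2-SVP. Every other level here is a single point on those optimised structures. Which barrier does the saddle point carry, and which reaction energy? How far does each number differ from level to level?

The setting, unless another is named: electronic energy, B3LYP-D3(BJ)/def2-SVP, the gas phase, with a barrier measured from the separated molecules. The saddle point carries a barrier of 12.5 kcal/mol above the separated molecules, in electronic energy at B3LYP-D3(BJ)/def2-SVP in the gas phase. Product against starting materials comes out with a reaction energy that comes to -12.2 kcal/mol between the separate, relaxed molecules of the two sides, in electronic energy at B3LYP-D3(BJ)/def2-SVP in the gas phase.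

Take the same functional next, with another basis set. The saddle point now carries a barrier of 16.3 kcal/mol above the separated molecules, in electronic energy at B3LYP-D3(BJ)/def2-TZVP//B3LYP-D3(BJ)/def2-SVP in the gas phase. The step as a whole comes with a reaction energy that comes to -6.1 kcal/mol between the separate, relaxed molecules of the two sides, in electronic energy at B3LYP-D3(BJ)/def2-TZVP//B3LYP-D3(BJ)/def2-SVP in the gas phase. As for the shift, with B3LYP-D3(BJ)/def2-SVP as the reference, B3LYP-D3(BJ)/def2-TZVP//B3LYP-D3(BJ)/def2-SVP gives a barrier, counted from the separated molecules, that is 3.8 kcal/mol higher, in electronic energy in the gas phase.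

The next level returns to the basis set of the geometry, under another functional. For the saddle point the calculation now has a barrier of 9.6 kcal/mol above the separated molecules, in electronic energy at PBE0-D3(BJ)/def2-SVP//B3LYP-D3(BJ)/def2-SVP in the gas phase. The step as a whole stands at a reaction energy that comes to -20.6 kcal/mol between the separate, relaxed molecules of the two sides, in electronic energy at PBE0-D3(BJ)/def2-SVP//B3LYP-D3(BJ)/def2-SVP in the gas phase. Here the shift runs the other way: with B3LYP-D3(BJ)/def2-SVP as the reference, PBE0-D3(BJ)/def2-SVP//B3LYP-D3(BJ)/def2-SVP gives a barrier, counted from the separated molecules, that is 2.9 kcal/mol lower, in electronic energy in the gas phase.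

Three levels remain, all with one further functional, and we take them one basis set after another. The opening one of the three gives a barrier of 13.7 kcal/mol above the separated molecules, in electronic energy at M06-2X/6-31G(d)//B3LYP-D3(BJ)/def2-SVP in the gas phase. Beside it stands a reaction energy that comes to -20.0 kcal/mol between the separate, relaxed molecules of the two sides, in electronic energy at M06-2X/6-31G(d)//B3LYP-D3(BJ)/def2-SVP in the gas phase. Its shift reads like this: with B3LYP-D3(BJ)/def2-SVP as the reference, M06-2X/6-31G(d)//B3LYP-D3(BJ)/def2-SVP gives a barrier, counted from the separated molecules, that is 1.2 kcal/mol higher, in electronic energy in the gas phase.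

With the next basis set, the saddle point carries a barrier of 15.5 kcal/mol above the separated molecules, in electronic energy at M06-2X/6-311+G(d,p)//B3LYP-D3(BJ)/def2-SVP in the gas phase. The step as a whole has a reaction energy that comes to -15.8 kcal/mol between the separate, relaxed molecules of the two sides, in electronic energy at M06-2X/6-311+G(d,p)//B3LYP-D3(BJ)/def2-SVP in the gas phase. On the shift, with B3LYP-D3(BJ)/def2-SVP as the reference, M06-2X/6-311+G(d,p)//B3LYP-D3(BJ)/def2-SVP gives a barrier, counted from the separated molecules, that is 3.0 kcal/mol higher, in electronic energy in the gas phase.

The remaining basis set brings a barrier of 17.2 kcal/mol above the separated molecules, in electronic energy at M06-2X/def2-TZVP//B3LYP-D3(BJ)/def2-SVP in the gas phase. For the whole step there is a reaction energy that comes to -14.0 kcal/mol between the separate, relaxed molecules of the two sides, in electronic energy at M06-2X/def2-TZVP//B3LYP-D3(BJ)/def2-SVP in the gas phase. The shift closes the round: with B3LYP-D3(BJ)/def2-SVP as the reference, M06-2X/def2-TZVP//B3LYP-D3(BJ)/def2-SVP gives a barrier, counted from the separated molecules, that is 4.7 kcal/mol higher, in electronic energy in the gas phase.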